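The groups at the reacting atoms can be read straight from the labelled drawing, `[CH2:6]=[S+:9][O-:8].C[C:2]#[C:3]c1cccc(C#N)c1>>C[C:2]1=[C:3](c2cccc(C#N)c2)[CH2:6][S:9][O:8]1`. The step drawn here, read from left to right, is a 1,3-dipolar cycloaddition of a sulfine (a thiocarbonyl oxide) to an alkyne. On the alkyne `C[C:2]#[C:3]c1cccc(C#N)c1` the two ends differ: C2 bears a methyl group, and C3 bears a phenyl ring that carries a cyano group meta to the alkyne carbon. The sulfine `[CH2:6]=[S+:9][O-:8]` has no substituent on carbon: C6 is a methylene end, doubly bonded to S9. S9 carries a formal positive charge, and O8, bonded to it, carries a formal negative charge. The reacting ends of this three-atom unit are C6 and O8. The product `C[C:2]1=[C:3](c2cccc(C#N)c2)[CH2:6][S:9][O:8]1` is one neutral molecule with a five-membered ring made up of C2, C3, C6, S9 and O8. Two bonds form. C6-C3 joins the methylene end to the alkyne carbon that bears the aryl ring, and O8-C2 joins the oxygen to the alkyne carbon that bears the methyl group. The C2-C3 triple bond drops to a double bond, and C6-S9 drops to a single bond. No bonded pair of atoms is parted in the drawing. The formal charges on S9 and O8 are absent from the product. The two reaction energies told here are taken between the separate, relaxed molecules of the two sides, as the product side's energy less the reactant side's; a single level serves throughout, B3LYP-D3(BJ)/def2-SVP in the gas phase, for geometries and harmonic frequencies too; the class is one in which two molecules become one; each species counts as an ideal gas at 1 atm, 298.15 K. In electronic energy the reaction energy is -63.6 kcal/mol, in free energy -44.7 kcal/mol: this step's correction comes to +18.9 kcal/mol. By itself the entropy term is +15.4 kcal/mol: of two molecules' translation and rotation only one molecule's is left in the product; the remaining +3.5 kcal/mol of the correction comes from zero-point energy and thermal enthalpy. Class aside, over 22,021 computed steps in which two molecules become one, none larger than 28 non-hydrogen atoms, the middle one of the corrections is +18.1 kcal/mol; four in five stay between +16.1 kcal/mol and +19.7 kcal/mol; a step of an unknown class can go by this: add 18.1 kcal/mol to its electronic reaction energy, give or take 2.0 kcal/mol. That margin comes from the classes counted, most of them cycloadditions, and does not hold for every class: many steps that join two molecules add only about 15 kcal/mol. In this one class 679 steps are counted: median correction +17.8 kcal/mol, four fifths of them between +16.3 kcal/mol and +19.2 kcal/mol; the step told here stands inside that range. To estimate the reaction energy in free energy of a further step of this class, add 17.8 kcal/mol to its electronic reaction energy and allow 1.5 kcal/mol (how far that range reaches from its median); the margins told here describe the correction's spread, not the reaction energy's accuracy. On this step the coarser rule gives -45.5 kcal/mol against -44.7 kcal/mol computed: 0.8 kcal/mol apart, inside the coarser rule's margin of 2.0 kcal/mol. The class's rule yields -63.6 kcal/mol plus 17.8 kcal/mol, that is -45.8 kcal/mol, and leaves 1.1 kcal/mol to the computed -44.7 kcal/mol: inside the class's margin of 1.5 kcal/mol; the nearer estimate is the coarser one. A basis as small as def2-SVP describes oxidised sulfur poorly. With the geometries unchanged, a better level, ωB97M-V/def2-TZVP, gives this step an electronic reaction energy of -51.3 kcal/mol.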